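`C1CCC([C@@H:5]([CH:8]=[CH2:7])[S:6][C:1]#[N:4])C1>>C1CCC(/[CH:5]=[CH:8]/[CH2:7][N:4]=[C:1]=[S:6])C1`

`O=[N+]([O-])c1cccc([C@H:5]([CH:8]=[CH2:7])[S:6][C:1]#[N:4])c1>>O=[N+]([O-])c1cccc(/[CH:5]=[CH:8]/[CH2:7][N:4]=[C:1]=[S:6])c1`

The two reactions drawn here belong to one class: read from left to right, each is a [3,3]-sigmatropic rearrangement of an allylic cyanate or thiocyanate to an isocyanate or isothiocyanate.

The single change between the two structures is the group on C5: the cyclopentyl member carries a saturated five-membered carbon ring there, and the 3-nitrophenyl member carries a benzene ring with a nitro group at the meta position. Everything else in the two starting molecules is the same. Each is an allylic thiocyanate, and C5 is a stereocentre bearing one hydrogen, the varied group, the sulfur S6 and a vinyl group whose double bond joins C8 to the terminal carbon C7. From S6 the chain runs on to C1, which is triple-bonded to the nitrogen N4.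

In both reactions, N4-C7 forms and S6-C5 breaks in the same step. The reacting atoms C5, C8, C7, N4, C1 and S6 form a ring of six atoms at the transition state. As drawn, C5-C8 rises to a double bond and C8-C7 drops to a single bond. C1-S6 rises to a double bond, and N4-C1 drops from a triple to a double bond.

The varied group therefore stands directly on a reacting atom, C5, the carbon whose bond to sulfur breaks. The nitro group stands further off on its ring. The products are allylic isothiocyanates: C7 is now a methylene carbon bearing the nitrogen of the isothiocyanate group, and the alkene is drawn trans, with the varied group still on C5.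

All barriers here are electronic energies in the gas phase; at 1.0 kcal/mol or less a gap counts as too close to call; for either member a barrier is the height above the reactant at its lowest located minimum; the geometries come from B3LYP-D3(BJ)/def2-SVP for both levels.

The cyclopentyl member's barrier stands at 16.3 kcal/mol and the 3-nitrophenyl member's at 12.7 kcal/mol at B3LYP-D3(BJ)/def2-SVP; the 3-nitrophenyl member's is the lower by 3.6 kcal/mol.

For the cyclopentyl member the barrier at ωB97M-V/def2-TZVP is 24.8 kcal/mol, for the 3-nitrophenyl member it is 22.9 kcal/mol; the 3-nitrophenyl member's is the lower by 1.9 kcal/mol.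

Going from B3LYP-D3(BJ)/def2-SVP to ωB97M-V/def2-TZVP, the barrier of the cyclopentyl member moves by +8.5 kcal/mol, that of the 3-nitrophenyl member by +10.2 kcal/mol; taken as the 3-nitrophenyl member's barrier less the cyclopentyl member's, the gap is -3.6 kcal/mol at B3LYP-D3(BJ)/def2-SVP and -1.9 kcal/mol at ωB97M-V/def2-TZVP, a move of 1.7 kcal/mol.

Over 206 counted pairs, made of 148 reactions of this class, a gap moves by 0.7 kcal/mol in the median where a barrier moves by 5.0 kcal/mol (sizes alone), and by 1.5 kcal/mol or less in eight pairs of ten; counted over the 141 pairs whose gap is called at B3LYP-D3(BJ)/def2-SVP: the same order at ωB97M-V/def2-TZVP in 126, the other order in none, too close to call in 15; this pair is one of those counted.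

Should a further pair of this class come up, the estimate of the gap at ωB97M-V/def2-TZVP is the gap at B3LYP-D3(BJ)/def2-SVP, to within 1.5 kcal/mol in eight cases of ten; against a gap's 0.7 kcal/mol, a barrier's own median move is 5.0 kcal/mol: twice as much or more; what is counted is how the change of level carries through a pair, not the error of either level.

Worked on this pair: a move of 1.7 kcal/mol, beyond the 1.5 kcal/mol that eight of ten keep; the 3-nitrophenyl member has the lower barrier at B3LYP-D3(BJ)/def2-SVP and at ωB97M-V/def2-TZVP alike: the order holds.

How often such an estimate holds was counted on some computed cases of the class; for further cases it may hold less often.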